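Which bonds have to be made and broken in `C[C:6]1=[CH:3][S:7][C@H:8]1C1CC1>>C/[C:6]([CH:3]=[S:7])=[CH:8]\C1CC1`, and what does the calculation say of its two sides?

As drawn, from left to right, this step is a four-electron ring opening of a 2H-thiete. S7-C8 is the one bond that breaks, and no pair of atoms that stood apart in the reactant becomes bonded. The reactant is a four-membered ring holding one sulfur atom and one carbon-carbon double bond. The product is an open chain, a thioaldehyde that also carries a carbon-carbon double bond. S7-C3 rises to a double bond, C6-C8 rises to a double bond, and C3-C6 drops to a single bond. C8 bears the cyclopropyl group and one hydrogen; it is a stereocentre in the reactant and an alkene carbon in the product. C6 bears the methyl group, and C3 bears one hydrogen. The product is drawn with the methyl and cyclopropyl groups cis across C6-C8.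

The two reaction energies told here are taken between the reactant and the product, each at its lowest located minimum, as the product side's energy less the reactant side's; throughout this class one molecule becomes another; the level is B3LYP-D3(BJ)/def2-SVP in the gas phase, for geometries and harmonic frequencies too; free energies are for ideal gases at 298.15 K, each species at 1 atm. A correction of -0.8 kcal/mol leads from this step's reaction energy of -10.7 kcal/mol in electronic energy to -11.5 kcal/mol in free energy. By itself the entropy term is -1.1 kcal/mol: no molecule is gained or lost, so little free motion is traded for vibration or back; the rest of the correction, +0.3 kcal/mol, is zero-point energy and thermal enthalpy. Whatever the class, over 14,077 computed steps in which one molecule becomes another, the largest with 26 non-hydrogen atoms, the corrections have their median at 0.0 kcal/mol; -1.7 kcal/mol to +2.8 kcal/mol holds four in five; for any such step of a class not counted here the electronic reaction energy stands as the estimate; margin 2.8 kcal/mol. Within the class, over 52 counted steps, the correction has its median at -0.9 kcal/mol; -1.5 kcal/mol to -0.2 kcal/mol holds four of five; this step's own correction lies inside that range. Knowing the class sharpens the estimate: take 0.9 kcal/mol off the electronic reaction energy of a further step to reach the one in free energy, margin 0.7 kcal/mol (how far that range reaches from its median); such a margin covers the correction alone and says nothing of how accurate either reaction energy is. Worked on this step, the rule by the count of molecules keeps -10.7 kcal/mol; computed: -11.5 kcal/mol; 0.8 kcal/mol apart, inside the count's margin of 2.8 kcal/mol. By the class's median, -10.7 kcal/mol less 0.9 kcal/mol, the estimate for this step is -11.6 kcal/mol: a gap of 0.1 kcal/mol to the computed -11.5 kcal/mol, inside the class's margin of 0.7 kcal/mol; here the class's rule comes nearer.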